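At the reactant end of the path stand two molecules, `ClC[C:9](CCl)=[O+:4][O-:8]` and `CCCC[OH:7]`. In the one, C9 carries two chloromethyl groups and a double bond to O4; O4 bears the formal positive charge and is joined to O8, which bears the formal negative charge. The other is an alcohol with a straight butyl chain that ends in O7, and O7 holds H7. The step as drawn is `ClC[C:9](CCl)=[O+:4][O-:8].CCCC[OH:7]>>CCCC[O:7][C:9](CCl)(CCl)[O:4][OH:8]`. As drawn, from left to right, this step is an addition of the O-H bond of a single water or alcohol molecule across a carbonyl oxide, computed in the gas phase.

Reading the two sides against each other, C9-O7 forms, O8-H7 forms and O7-H7 breaks, while C9-O4 drops to a single bond. Three oxygen atoms take part: O4 and O8 from one partner, O7 from the other. H7 is the one hydrogen that moves, from O7 to O8. In the drawn product, C9 has four single bonds, to its two carbon neighbours, to O7 and to O4, and the chain from O4 through O8 ends in H7. The formal charges on O4 and O8 are gone, and the two chlorine atoms keep their bonds as drawn.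

Distances and energies lie outside the drawing. What it leaves open is where the transition state lies, how high the barrier stands, and how the two bonds at H7 change relative to each other.

The setting, unless another is named: electronic energy, B3LYP-D3(BJ)/def2-SVP, the gas phase, with a barrier measured from the complex of the two partners. Throughout, bond orders are Wiberg bond orders in the IAO basis.

Look at C9-O7, O8-H7 and O7-H7 in the computed path. 4% of the way along the stretch of the path in which the bonds change, the electronic energy at B3LYP-D3(BJ)/def2-SVP in the gas phase lies 4.9 kcal/mol above the complex of the two partners; C9-O7 measures 2.31 Å (bond order 0.12), O8-H7 measures 1.76 Å (0.12), O7-H7 measures 1.00 Å (0.75).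

Where along the path does the transition state lie? The transition state comes at 35% of the stretch of the path in which the bonds change.

How high does the path climb to reach it? The calculation gives a barrier that comes to 6.8 kcal/mol above the complex of the two partners, in electronic energy at B3LYP-D3(BJ)/def2-SVP in the gas phase. Beside that figure stands a barrier that comes to 5.0 kcal/mol above the complex of the two partners, in electronic energy at ωB97M-V/def2-TZVP//B3LYP-D3(BJ)/def2-SVP in the gas phase.

How far have the forming and breaking bonds changed at that point? At the transition state the three forming and breaking bonds stand, on average, at 25% of their change in bond order; under 40% counts as early and over 60% as late, so it is early; the per cent of the stretch measures something else, the place on the way.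

Do O8-H7 and O7-H7, the two bonds at H7, change together or one after the other? Along the path O8-H7 and O7-H7 change together. The path has a single stage.

Look once more at C9-O7, O8-H7 and O7-H7. 74% of the way along the stretch of the path in which the bonds change, the electronic energy at B3LYP-D3(BJ)/def2-SVP in the gas phase lies 17.0 kcal/mol below the complex of the two partners; C9-O7 measures 1.62 Å (bond order 0.81), O8-H7 measures 0.99 Å (0.74), O7-H7 measures 1.65 Å (0.13).

At 74% of that stretch the path is not yet at its end: the energy there lies 15.9 kcal/mol above the minimum at the product end of the path. The step as a whole has a reaction energy of -32.9 kcal/mol between the minima at the two ends of the path, in electronic energy at B3LYP-D3(BJ)/def2-SVP in the gas phase.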